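`Fc1c(F)c(F)c([C:5](/[CH:2]=[CH:3]\[CH3:8])=[O:6])c(F)c1F>>Fc1c(F)c(F)c(/[C:5](=[CH:2]/[CH:3]=[CH2:8])[OH:6])c(F)c1F`

`COc1ccc([C:5](/[CH:2]=[CH:3]\[CH3:8])=[O:6])cc1>>COc1ccc(/[C:5](=[CH:2]/[CH:3]=[CH2:8])[OH:6])cc1`

The pair shown is made of two reactions of a single class: each time, from left to right as drawn, a [1,5] sigmatropic shift of hydrogen from a methyl group, cis to the carbonyl group, to the oxygen of an enone or enal, giving a dienol.

Single change between the two structures: the group on C5, which is pentafluorophenyl in the pentafluorophenyl member and 4-methoxyphenyl in the 4-methoxyphenyl member. The rest of the account is the same for both members, so I write it once. Left-hand side: an enone, with the carbonyl group C5 and O6 attached at C2, and a methyl group, C8, on C3 that carries H8. Right-hand side: a dienol, with a hydroxyl group, O6 and H8, on C5, and a methylene end, C8, on C3. Bonds to track: H8-O6 is the new bond, and H8-C8 breaks. C8-C3 rises to a double bond, and C2-C5 rises to a double bond as well. C3-C2 drops to a single bond, and C5-O6 drops to a single bond too. Now the position of the changed group, which is the same on each side of each reaction. C5 is one of the atoms whose bonds change, and the ring of the group is bonded straight to it. In the pentafluorophenyl member, the five ring carbons away from the point of attachment each carry a fluorine. In the 4-methoxyphenyl member, the methoxy group stands further off, on the ring carbon opposite the point of attachment.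

Only the kind of energy changes; level and medium stay B3LYP-D3(BJ)/def2-SVP and the gas phase; the same structures, optimised at B3LYP-D3(BJ)/def2-SVP, are used for both kinds of energy, and the harmonic frequencies come from that level; for both members the reaction energy is taken between the reactant and the product, each at its lowest located minimum, right-hand side less left-hand side; lower means more negative or less positive, and a lower member is named only where the two differ by more than 1.0 kcal/mol; in the free energies the temperature is 298.15 K and each molecule is an ideal gas at 1 atm.

For the reaction energy in electronic energy the calculation returns 8.3 kcal/mol for the pentafluorophenyl member and 10.7 kcal/mol for the 4-methoxyphenyl member: a difference of 2.4 kcal/mol, and the pentafluorophenyl member lies lower.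

The reaction energies in free energy are 10.0 kcal/mol (the pentafluorophenyl member) and 11.6 kcal/mol (the 4-methoxyphenyl member): the pentafluorophenyl member is lower in reaction energy by 1.6 kcal/mol.

Run the 4-methoxyphenyl member's reaction forwards and the pentafluorophenyl member's backwards, on paper: the energy of that exchange is the 4-methoxyphenyl member's reaction energy less the pentafluorophenyl member's.

Between electronic energy and free energy the shifts in reaction energy are +1.7 kcal/mol for the pentafluorophenyl member, +0.9 kcal/mol for the 4-methoxyphenyl member; the difference was +2.4 kcal/mol and becomes +1.6 kcal/mol: a change of 0.8 kcal/mol.

Within the class (148 counted pairs from 120 reactions), 0.3 kcal/mol is the median size of a difference's change, 1.3 kcal/mol that of a reaction energy's shift; in eight pairs out of ten the change is 0.5 kcal/mol or less; a lower member can be named in electronic energy in 89 pairs: in free energy the same member is lower in 77, the other in none, and the call is too close in 12; this pair is one of the pairs counted for the class.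

On a further pair from this class, the difference in electronic energy is kept as the estimate in free energy, with 0.5 kcal/mol either way covering eight cases out of ten; the lower member stays the lower in 77 of 89 pairs that can be ranked; a difference changes by 0.3 kcal/mol in the median, a reaction energy on its own shifts by 1.3 kcal/mol: at least twice as much; the counts compare one setting with the other and give no verdict on the harmonic treatment.

Held against that rule, this pair's difference changes by 0.8 kcal/mol, outside the rule's 0.5 kcal/mol; and the pentafluorophenyl member keeps the lower reaction energy from electronic energy to free energy.

How often such an estimate holds was counted on some computed cases of the class; for further cases it may hold less often.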